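`CO[c:8]1[cH:5][cH:3]o[cH:2]1.CC(=O)/[CH:4]=[CH:6]/Cl`

What happens to the barrier of this furan cycloaddition when the methoxy group on C8 is replaced by a cyano group?

Let us start with the drawings. One furan is `CO[c:8]1[cH:5][cH:3]o[cH:2]1`, the other is `N#C[c:8]1[cH:5][cH:3]o[cH:2]1`, and both meet the same partner, `CC(=O)/[CH:4]=[CH:6]/Cl`. In the furan ring, C8 is bonded to C2 and C5, and the varied group sits on C8. In the partner, C6 carries the chlorine and C4 carries the acetyl group. Two bonds form, C2-C6 and C3-C4. C8 forms neither of them: the varied group stands next to C2, an atom that does.

From these structures, the forecaster reasoned that the methoxy group would act as a strong donor. It would raise the occupied frontier level of the furan and should concentrate density on C2 for the bond to C6. The forecaster expected the cyano group to withdraw density and lower that level. It reasoned that the ring would then be polarized the wrong way for the bond from C2 to C6. The forecaster concluded that the methoxy member should have the lower barrier and that the gap would be of the size typical of swapping a strong donor for an acceptor.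

Energies are given in electronic energy at ωB97M-V/def2-TZVP//B3LYP-D3(BJ)/def2-SVP in the gas phase, unless something else is named, and a barrier is counted from the separated molecules. The blind forecast that the methoxy member would have the lower barrier holds: the barrier in electronic energy above the separated molecules at ωB97M-V/def2-TZVP//B3LYP-D3(BJ)/def2-SVP in the gas phase for the methoxy member, 16.2 kcal/mol, is lower than that for the cyano member, 21.9 kcal/mol. On the size of the gap, the blind forecast of 4.0 kcal/mol for the gap by which the methoxy member would lie below the other, both barriers taken in electronic energy above the separated molecules at ωB97M-V/def2-TZVP//B3LYP-D3(BJ)/def2-SVP in the gas phase, came out 1.7 kcal/mol too small, which counts as a hit. Going from the methoxy group to the cyano group on C8, the barrier in electronic energy above the separated molecules at ωB97M-V/def2-TZVP//B3LYP-D3(BJ)/def2-SVP in the gas phase of the cyano member lies 5.7 kcal/mol above that of the methoxy member.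

Now we can look at the two transition states. For the progress of each forming bond, by bond order is meant the Wiberg bond order in the IAO basis, at B3LYP-D3(BJ)/def2-SVP. C2 is bonded directly to C8. The bond to ask about next is C2-C6, with C3-C4 beside it. At the transition state of the methoxy member, C3-C4 is less advanced than C2-C6, and C2-C6 is further along than C3-C4 at the transition state of the cyano member. Across the pair, the two members are about the same in the mean share of their change in bond order that the two forming bonds have made, the share of its change in bond order that C3-C4 has made, the share of its change in bond order that C2-C6 has made and the synchronicity, all at the transition state. On the position along the path, the transition state is central in both members.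

The step ends in `COC1=C[C@@H]2O[C@H]1[C@H](Cl)[C@H]2C(C)=O` for the methoxy member and `CC(=O)[C@@H]1[C@@H](Cl)[C@@H]2O[C@H]1C=C2C#N` for the cyano member. Comparing the two ends, the reaction energy in electronic energy between the separate, relaxed molecules of the two sides at ωB97M-V/def2-TZVP//B3LYP-D3(BJ)/def2-SVP in the gas phase for the methoxy member, -19.6 kcal/mol, is lower than that for the cyano member, -12.8 kcal/mol. Finally, the barrier in electronic energy above the separated molecules at B3LYP-D3(BJ)/def2-SVP in the gas phase for the cyano member, 17.2 kcal/mol, is higher than that for the methoxy member, 11.9 kcal/mol.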